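Notes to self on a one-group change. As drawn, `CC/[N:3]=[C:9](\CC(=O)OC)[N:8](C)[C:4](C)=O` has an ethyl group on N3, a methyl group and the acetyl carbon C4 on N8, and C9 between the two nitrogens, double-bonded to N3. C9 also bears the (methoxycarbonyl)methyl group. In the partner, `CC/[N:3]=[CH:9]/[N:8](C)[C:4](C)=O`, C9 bears hydrogen instead. The ethyl on N3 and the methyl on N8 are the same in both members.

The product of the first is `CC[N:3](/[C:9](CC(=O)OC)=[N:8]/C)[C:4](C)=O`, with the acetyl group now on N3. Across the step C4-N3 forms and C4-N8 breaks, N8-C9 rises to a double bond and C9-N3 drops to a single bond. The varied group sits on C9, next to both N3 and N8. C9 takes part in no bond that forms or breaks, and its two bonds to nitrogen shift in order.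

From the structures alone, the forecaster expected little direct contact between the C9 group and C4. The forecaster reasoned that the ester group, behind its methylene, would be weakly withdrawing by induction. It expected this to weaken the push of N3 onto C4. In the hydrogen member N3 should keep its full lone-pair availability. The ester group might also settle into a favourable contact in the reactant minimum, which would lower the starting point more than the transition state. The forecaster concluded that the hydrogen member would have the lower barrier by a small margin.

The level is ωB97M-V/def2-TZVP//B3LYP-D3(BJ)/def2-SVP in the gas phase and the energies are given in electronic energy, unless something else is named; a barrier is counted from the reactant at its lowest located minimum. The blind forecast that the hydrogen member would have the lower barrier does not hold: the barrier in electronic energy above the reactant at its lowest located minimum at ωB97M-V/def2-TZVP//B3LYP-D3(BJ)/def2-SVP in the gas phase for the (methoxycarbonyl)methyl member, 34.1 kcal/mol, is lower than that for the hydrogen member, 41.6 kcal/mol. For the size of the gap, the blind forecast of 1.5 kcal/mol for the gap by which the hydrogen member would lie below the other, both barriers taken in electronic energy above the reactant at its lowest located minimum at ωB97M-V/def2-TZVP//B3LYP-D3(BJ)/def2-SVP in the gas phase, came out 9.0 kcal/mol too large. Going from one member to the other, the barrier in electronic energy above the reactant at its lowest located minimum at ωB97M-V/def2-TZVP//B3LYP-D3(BJ)/def2-SVP in the gas phase of the (methoxycarbonyl)methyl member lies 7.5 kcal/mol below that of the hydrogen member.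

Now the transition states, one member at a time, with the forming C4-N3 and the breaking C4-N8 in view. Bond orders are Wiberg bond orders in the IAO basis, at B3LYP-D3(BJ)/def2-SVP. Looking at the hydrogen member, C4-N3 at the transition state of the hydrogen member, 1.77 Å, is longer than C4-N8, 1.72 Å, and at the transition state of the hydrogen member, C4-N3 and C4-N8 are about equally far along. Over at the (methoxycarbonyl)methyl member, C4-N8 at the transition state of the (methoxycarbonyl)methyl member, 1.70 Å, is shorter than C4-N3, 1.75 Å, and C4-N3 and C4-N8 are about equally far along at the transition state of the (methoxycarbonyl)methyl member.

Setting the two members side by side, the two members are about the same in the C4-N3 distance, the C4-N8 distance, the share of its change in bond order that C4-N3 has made and the share of its change in bond order that C4-N8 has made, all at the transition state. As for the place on the path, the transition state is central in both members. And where does the step end? Here the reaction energy in electronic energy between the separate, relaxed molecules of the two sides at ωB97M-V/def2-TZVP//B3LYP-D3(BJ)/def2-SVP in the gas phase for the hydrogen member, -0.5 kcal/mol, and that for the (methoxycarbonyl)methyl member, -1.0 kcal/mol, are about the same. Finally, going back to the barriers, the barrier in electronic energy above the reactant at its lowest located minimum at B3LYP-D3(BJ)/def2-SVP in the gas phase for the (methoxycarbonyl)methyl member, 33.0 kcal/mol, is lower than that for the hydrogen member, 40.8 kcal/mol.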